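How high is the barrier of the step `COC(=O)[C:6](/[CH:7]=[N:5]/CC(C)C)=[N+:9]=[N-:3]>>COC(=O)[c:6]1[cH:7][n:5](CC(C)C)[n:3][n:9]1`, and which number does "the barrier" stand for?

The diazo carbon C6 bears the ester group and is joined to C7, the imine carbon, which carries one hydrogen. The imine nitrogen N5 bears the isobutyl group. N9 is the central nitrogen of the diazo group and N3 its terminus. The new bond is N5-N3. C7-C6 rises to a double bond, and N5-C7 and C6-N9 drop to single bonds. The product holds a five-membered ring.

As drawn, from left to right, this step is a ring closure of an alpha-diazoimine to a 1,2,3-triazole.

The forecaster pictured the closure as a reorganization of six electrons along the chain from N3 to N5. The forecaster judged the closure to be intrinsically easy. It reasoned that the ester group on C6 would keep N3 electrophilic. The isobutyl group was thought to add little. The forecaster reasoned that the energy stored in the diazo group would pass into the bonds of the ring, so the step should run strongly downhill.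

A convention comes before any number: barriers are counted from the reactant at its lowest located minimum; unless something else is named they are given in electronic energy, in the gas phase, at ωB97M-V/def2-TZVP//B3LYP-D3(BJ)/def2-SVP. The calculation finds a barrier in electronic energy above the reactant at its lowest located minimum at ωB97M-V/def2-TZVP//B3LYP-D3(BJ)/def2-SVP in the gas phase that comes to 9.4 kcal/mol. The blind forecast of 12.0 kcal/mol for the barrier in electronic energy above the reactant at its lowest located minimum at ωB97M-V/def2-TZVP//B3LYP-D3(BJ)/def2-SVP in the gas phase lies 2.6 kcal/mol over the calculated value.

Other kinds of energy come next, from the same saddle point. Next in line stands a barrier in electronic energy with zero-point energy above the reactant at its lowest located minimum at ωB97M-V/def2-TZVP//B3LYP-D3(BJ)/def2-SVP in the gas phase that comes to 9.2 kcal/mol. The enthalpy of activation is the heat content of the saddle point minus that of the reactant, with vibrational and thermal terms included at constant pressure. For this kind of energy the step has a barrier in enthalpy above the reactant at its lowest located minimum at ωB97M-V/def2-TZVP//B3LYP-D3(BJ)/def2-SVP in the gas phase that comes to 8.6 kcal/mol. Free energy brings a barrier in free energy (harmonic, 1 atm) above the reactant at its lowest located minimum at ωB97M-V/def2-TZVP//B3LYP-D3(BJ)/def2-SVP in the gas phase that comes to 9.9 kcal/mol. The standard state then gives a barrier in free energy (harmonic, 1 M) above the reactant at its lowest located minimum at ωB97M-V/def2-TZVP//B3LYP-D3(BJ)/def2-SVP in the gas phase that comes to 9.9 kcal/mol, and the treatment of the low modes gives a barrier in free energy (low modes after Grimme, 1 M) above the reactant at its lowest located minimum at ωB97M-V/def2-TZVP//B3LYP-D3(BJ)/def2-SVP in the gas phase that comes to 9.8 kcal/mol.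

The level of theory is the next thing to vary. On the geometries optimised at B3LYP-D3(BJ)/def2-SVP, the saddle point's and those of the minima on both sides, the barrier in electronic energy above the reactant at its lowest located minimum in the gas phase comes to 7.0 kcal/mol at B3LYP-D3(BJ)/def2-SVP, 9.3 kcal/mol at ωB97X-D/6-311+G(d,p), 8.5 kcal/mol at ωB97X-D/def2-SVP, 9.7 kcal/mol at ωB97X-D/def2-TZVP and 9.4 kcal/mol at ωB97M-V/def2-TZVP.

Continuum solvent comes at the end of the list. Going from the gas phase to the SMD (solvation model based on density) continuum model of toluene at B3LYP-D3(BJ)/def2-SVP, in electronic energy, moves the barrier, counted from the reactant at its lowest located minimum, by 0.7 kcal/mol, which counts as about the same. For the polar medium, going from the gas phase to the SMD (solvation model based on density) continuum model of acetonitrile at B3LYP-D3(BJ)/def2-SVP, in electronic energy, moves the barrier, counted from the reactant at its lowest located minimum, by 0.8 kcal/mol, which counts as about the same.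

The step leads on to the triazole. The path has a reaction energy in electronic energy between the minima at the two ends of the path at ωB97M-V/def2-TZVP//B3LYP-D3(BJ)/def2-SVP in the gas phase that comes to -22.6 kcal/mol. The blind forecast of -28.0 kcal/mol for the reaction energy in electronic energy between the separate, relaxed molecules of the two sides at ωB97M-V/def2-TZVP//B3LYP-D3(BJ)/def2-SVP in the gas phase lies 5.8 kcal/mol under the calculated value.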